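Note to self: bonds come before anything else. Reading `COC(=O)c1ccc([C:9]#[N+:8][C-:7](C)[CH:6]=[CH2:4])cc1>>COC(=O)c1ccc([C:9]2=[N:8][C:7](C)=[CH:6][CH2:4]2)cc1`: C9-C4 forms, and the drawing has no bond that breaks outright. C9-N8 goes from triple to double, C6-C4 drops to a single bond and C7-C6 rises to a double bond.

The step drawn here, read from left to right, is a 1,5-electrocyclisation of a C-vinyl nitrile ylide.

The formal charges on N8 and C7 in the reactant are gone in the product. C9 keeps the benzene ring with its ester group, and that ring shows no drawn change. C7 keeps its methyl group. The terminal methylene carbon C4 ends up bonded to C9. The product carries a five-membered ring.

Open questions for this step. How high is the barrier? From which starting point is it counted? How far does that number move with the level of theory on the same geometries? How far does it move with the medium? And where does the step end up?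

For these notes, energies are given in electronic energy at ωB97M-V/def2-TZVP//B3LYP-D3(BJ)/def2-SVP in the gas phase and a barrier is counted from the reactant at its lowest located minimum, unless something else is named. With that, the saddle point sits at a barrier of 9.1 kcal/mol in electronic energy above the reactant at its lowest located minimum at ωB97M-V/def2-TZVP//B3LYP-D3(BJ)/def2-SVP in the gas phase.

Now the starting point. The path has its own minimum on the reactant side. The same saddle point has a barrier of 8.0 kcal/mol in electronic energy above the minimum at the reactant end of the path at ωB97M-V/def2-TZVP//B3LYP-D3(BJ)/def2-SVP in the gas phase.

Next comes the level of theory, with the geometries held. On the geometries optimised at B3LYP-D3(BJ)/def2-SVP, the saddle point's and those of the minima on both sides, the barrier in electronic energy above the reactant at its lowest located minimum in the gas phase comes to 11.6 kcal/mol at B3LYP-D3(BJ)/def2-SVP, 11.4 kcal/mol at M06-2X/6-31G(d), 10.2 kcal/mol at PBE0-D3(BJ)/def2-TZVP and 9.1 kcal/mol at ωB97M-V/def2-TZVP. Each of these gets checked against the geometry's own level. In electronic energy in the gas phase, the change from B3LYP-D3(BJ)/def2-SVP to M06-2X/6-31G(d)//B3LYP-D3(BJ)/def2-SVP moves the barrier, counted from the reactant at its lowest located minimum, by 0.2 kcal/mol: the two values count as about the same. For the next one, in electronic energy in the gas phase, the change from B3LYP-D3(BJ)/def2-SVP to PBE0-D3(BJ)/def2-TZVP//B3LYP-D3(BJ)/def2-SVP lowers the barrier, counted from the reactant at its lowest located minimum, by 1.4 kcal/mol.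

Then the medium. At B3LYP-D3(BJ)/def2-SVP, in electronic energy, a conductor-like polarizable continuum model of acetonitrile in place of the gas phase moves the barrier, counted from the reactant at its lowest located minimum, by 0.1 kcal/mol: the two values count as about the same. With the other model of that solvent, at B3LYP-D3(BJ)/def2-SVP, in electronic energy, the SMD (solvation model based on density) continuum model of acetonitrile in place of the gas phase moves the barrier, counted from the reactant at its lowest located minimum, by 0.1 kcal/mol: the two values count as about the same. Turning to the second solvent, at B3LYP-D3(BJ)/def2-SVP, in electronic energy, a conductor-like polarizable continuum model of toluene in place of the gas phase moves the barrier, counted from the reactant at its lowest located minimum, by 0.0 kcal/mol: the two values count as about the same. Its other model completes the set: at B3LYP-D3(BJ)/def2-SVP, in electronic energy, the SMD (solvation model based on density) continuum model of toluene in place of the gas phase moves the barrier, counted from the reactant at its lowest located minimum, by 0.6 kcal/mol: the two values count as about the same.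

Where does the step lead? The step has a -54.0 kcal/mol reaction energy in electronic energy between the minima at the two ends of the path at ωB97M-V/def2-TZVP//B3LYP-D3(BJ)/def2-SVP in the gas phase. It also has a -45.7 kcal/mol reaction energy in electronic energy between the minima at the two ends of the path at B3LYP-D3(BJ)/def2-SVP in the gas phase.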